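As drawn in `COC(=O)[C@]1(SC)C[C@@:6]2(C)[N:7]=[N:2][C@@H:9]1[N:8]=[N:1]2>>COC(=O)[C@]1(SC)C[C:6](C)=[N:7][N:2]=[CH:9]1.[N:8]#[N:1]`, C6 bears a methyl group and C9 bears one hydrogen. Next to C9 stands a ring carbon with no hydrogen, which holds an ester group and a methylthio group. Next to C6 stands a methylene carbon, and this methylene is bonded to that substituted ring carbon. In the reactant, C6 and C9 are linked by three separate paths. One runs through the methylene and the substituted carbon. Another runs through N7 and N2, which share a double bond, with N7 on C6 and N2 on C9. The remaining path runs through N1 and N8, which share a double bond as well, with N1 on C6 and N8 on C9. In this step C6-N1 breaks and N8-C9 breaks, and N1 and N8 depart as dinitrogen, joined by a triple bond. The other product is a ring of six atoms in which C6-N7 rises to a double bond at the methyl-bearing carbon, C9-N2 rises to a double bond at the carbon with the hydrogen, and N2-N7 drops to a single bond.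

For this reaction's class there is a card (the numbers of one class's reactions, counted together), made from 49 reactions that we computed ourselves; as drawn, each is a retro-Diels-Alder loss of dinitrogen from the bridged adduct of an azine and an alkene or allene; these reactions all start from the adduct of 3-methyl-1,2,4,5-tetrazine, pyridazine or a 1,2,4-triazine, and a monosubstituted alkene, an (E)-1,2-disubstituted alkene, a 1,1-disubstituted or trisubstituted alkene, or a cyclopropene; each holds 14 to 17 non-hydrogen atoms in all. At ωB97M-V/def2-TZVP//B3LYP-D3(BJ)/def2-SVP in the gas phase, all energies are electronic; a barrier counts from the minimum at the reactant end of the path. With 11.2 kcal/mol as their median, eight of ten of the card's barriers fall between 9.3 kcal/mol and 12.3 kcal/mol. Estimating each member by the median of all the others gives a mean absolute error of 1.3 kcal/mol, and 88% of the members come out within two kcal/mol. For this reaction, left out of the count, the card says 11.2 kcal/mol. Calculated, this reaction's barrier is 10.5 kcal/mol. This barrier lies inside the span in which eight of ten of the card's barriers lie. The estimate missed by 0.7 kcal/mol, too high; that is smaller than the card's mean error of 1.3 kcal/mol. The two breaking bonds go by length on the card: the shorter of each reaction with the shorter ones, the longer with the longer; at the saddle point, for one breaking bond eight of ten of the card's reactions have 1.77 Å to 1.82 Å (C6-N1, set beside the card's shorter ones; the two are equally long here), the card estimates 1.80 Å, and the calculation gives 1.79 Å; for the other breaking bond eight of ten of the card's reactions have 1.81 Å to 1.86 Å (N8-C9, set beside the card's longer ones), the card estimates 1.83 Å, and the calculation gives 1.79 Å.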